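Start with what sits on the reacting atoms. In the alkyne `C[C:5]#[C:8]O`, C5 carries a methyl group and C8 carries a hydroxyl group. In the ketene `C=[C:6]=[O:9]`, C6 is the central carbon, joined to a methylene end on one side and to O9 on the other. The product `C=[C:6]1[O:9][C:8](O)=[C:5]1C` is a ring of four atoms, with one oxygen in it and the methylene group left outside the ring. To get there, C5-C6 forms and C8-O9 forms. C6-O9 drops to a single bond. The triple bond C8-C5 is drawn as a double bond in the product.

What would one expect from the drawings alone? The forecaster reasoned that the hydroxyl group on C8 pushes electron density into the triple bond, so that C5 should be the nucleophilic end. It thought that C6 would be the electrophilic site of the ketene and that O9 would be its nucleophilic end. The forecaster pictured C5 attacking C6, with positive character expected at C8 next to the hydroxyl oxygen and negative character expected on O9. Only then would O9 swing over to C8 to close the ring. The forecaster concluded that C5-C6 would change before C8-O9. It expected a transition state that comes early on the path, since C8-O9 should still be long there. It also expected the ring closure to be a distinct second stage behind the barrier. For the barrier, the forecaster argued that the hydroxyl and methyl groups would both make C5 a good nucleophile, and it guessed a moderate value counted from the complex.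

Now to the path itself. Two conventions are needed for it: energies are given in electronic energy at B3LYP-D3(BJ)/def2-SVP in the gas phase, unless something else is named, and a barrier is counted from the complex of the two partners, and by bond order is meant the Wiberg bond order in the IAO basis.

The place to look near the reactant end is the gap between the two carbons and the gap between C8 and O9. In the calculation, 3% into the stretch of the path in which the bonds change, the electronic energy at B3LYP-D3(BJ)/def2-SVP in the gas phase stands at 15.9 kcal/mol above the complex of the two partners; C5-C6 is 2.33 Å long (bond order 0.11), C8-O9 is 2.67 Å long (0.02).

How high is the top of the path? The computed climb comes out as a 36.6 kcal/mol barrier in electronic energy above the complex of the two partners at B3LYP-D3(BJ)/def2-SVP in the gas phase. Beside it stands a 36.5 kcal/mol barrier in electronic energy above the complex of the two partners at ωB97M-V/def2-TZVP//B3LYP-D3(BJ)/def2-SVP in the gas phase. On the height, the blind forecast of 18.0 kcal/mol for the barrier in electronic energy above the complex of the two partners at B3LYP-D3(BJ)/def2-SVP in the gas phase came out 18.6 kcal/mol too low.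

Where does that top lie on the path? The blind forecast that the transition state would be early holds: judged by how far the bond changes have come, the transition state is early.

Past the top, the thing to watch is the oxygen end of the ring. There, 76% into the stretch of the path in which the bonds change, the electronic energy at B3LYP-D3(BJ)/def2-SVP in the gas phase stands at 7.7 kcal/mol above the complex of the two partners; C5-C6 is 1.48 Å long (bond order 1.01), C8-O9 is 1.85 Å long (0.65).

Which of the two new bonds sets the pace? Concerning the sequence, the blind forecast that C5-C6 would change before C8-O9 along the path holds: along the path C8-O9 lags behind C5-C6.

That leaves the question of whether the ring closure is an event of its own. As to the shape of the path, the forecast that the path would run in two stages does not hold: along the path the bonds change in one stage.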